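When `Clc1ccccc1[C:2]#[N+:1][O-:6]` meets `CO[C:7]#[CH:8]`, which end of the triple bond goes to which end of the other molecule, and how high is each barrier?

Let us begin with the drawings alone. In the first molecule, C2 carries a benzene ring, and that ring has a chlorine on the position beside the point of attachment. C2 is joined by a triple bond to N1, which bears a formal plus charge, and N1 is joined to O6, which bears a formal minus charge. The chain has two open ends, C2 and O6, with N1 between them. In the second molecule the triple bond runs between C7 and C8. C7 carries the methoxy group through its oxygen, and C8 carries one hydrogen.

Two ends meet two ends, and that gives two ways of joining. Each way takes its name from the partner that C7 bonds to. On the path named substituted carbon at carbon, drawn as `Clc1ccccc1[C:2]#[N+:1][O-:6].CO[C:7]#[CH:8]>>CO[c:7]1[c:2](-c2ccccc2Cl)[n:1][o:6][cH:8]1`, C2-C7 forms and O6-C8 forms. The product is `COc1conc1-c1ccccc1Cl`, with the methoxy-bearing ring carbon beside the ring carbon that holds the chlorophenyl group. On the path named substituted carbon at oxygen, drawn as `Clc1ccccc1[C:2]#[N+:1][O-:6].CO[C:7]#[CH:8]>>CO[c:7]1[o:6][n:1][c:2](-c2ccccc2Cl)[cH:8]1`, C2-C8 forms and O6-C7 forms. The product there is `COc1cc(-c2ccccc2Cl)no1`, with the methoxy group on the ring carbon next to the ring oxygen. Each path makes one carbon-carbon bond and one carbon-oxygen bond, and each product has a five-membered ring with its oxygen and nitrogen bonded to each other.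

What would one guess from the structures alone? A forecaster reasoned from them before any calculation was seen. The forecaster reasoned that the lone pair of the methoxy oxygen would push electron density into the triple bond. It reasoned that this density would land mainly on C8. The forecaster thought that C8 would be the nucleophilic end of the triple bond. The forecaster thought that C2 would be the electrophilic end of the other molecule and that O6 would be the nucleophilic one. The forecaster expected that the best orbital match would pair C2 with C8 and O6 with C7. The forecaster argued that the other pairing would set O6 onto an already electron-rich C8. It argued that the aryl group on C2 would also press against the methoxy-bearing C7 on that path. The forecaster expected that the substituted carbon at oxygen path would have the lower barrier. It guessed a figure for the gap between the two barriers as well.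

For the energies that come now, unless something else is named, an energy here is an electronic energy at ωB97M-V/def2-TZVP on geometries from B3LYP-D3(BJ)/def2-SVP in the gas phase and a barrier is counted from the separated molecules. Taking the order of the two barriers, the blind forecast that the substituted carbon at oxygen path would have the lower barrier holds: the barrier in electronic energy above the separated molecules at ωB97M-V/def2-TZVP//B3LYP-D3(BJ)/def2-SVP in the gas phase on the substituted carbon at carbon path, 16.2 kcal/mol, is higher than that on the substituted carbon at oxygen path, 13.7 kcal/mol. The blind forecast of 4.0 kcal/mol for the gap by which the substituted carbon at oxygen path would lie below the other, both barriers taken in electronic energy above the separated molecules at ωB97M-V/def2-TZVP//B3LYP-D3(BJ)/def2-SVP in the gas phase, came out 1.5 kcal/mol too large, which counts as a hit.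

What do the two saddle points look like? At each transition state the reacting atoms form a ring of five atoms. For how far each new bond has come, the bond orders are of Wiberg's kind, in the IAO basis, at B3LYP-D3(BJ)/def2-SVP. The optimised structure has C2-C7 at 2.21 Å and O6-C8 at 2.33 Å at the transition state of the substituted carbon at carbon path. In terms of bond order, C2-C7 stands at 22% of its change in bond order, and O6-C8 stands at 18% of its change in bond order. Its rival's saddle point shows C2-C8 at 2.17 Å and O6-C7 at 2.61 Å at the transition state of the substituted carbon at oxygen path. Here too we can read off the bond orders: C2-C8 stands at 23% of its change in bond order, and O6-C7 stands at 12% of its change in bond order. Placing both saddle points on their paths, the transition state is early in both paths.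

Now set the two paths side by side. The substituted carbon at oxygen path is favoured over the substituted carbon at carbon path, of the paths computed. In figures, the barrier in electronic energy above the separated molecules at ωB97M-V/def2-TZVP//B3LYP-D3(BJ)/def2-SVP in the gas phase of the substituted carbon at carbon path lies 2.5 kcal/mol above that of the substituted carbon at oxygen path.

And what of the products at the end of each path? The reaction energy in electronic energy between the separate, relaxed molecules of the two sides at ωB97M-V/def2-TZVP//B3LYP-D3(BJ)/def2-SVP in the gas phase on the substituted carbon at carbon path, -86.0 kcal/mol, is higher than that on the substituted carbon at oxygen path, -94.2 kcal/mol. A final look goes to the same pair of barriers from the geometry calculation: the barrier in electronic energy above the separated molecules at B3LYP-D3(BJ)/def2-SVP in the gas phase on the substituted carbon at oxygen path, 8.7 kcal/mol, is lower than that on the substituted carbon at carbon path, 11.8 kcal/mol.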